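Dihydrogen adds to the carbonyl group of a five-membered cyclic ester: `CC1(C)OCO[C:1]1=[O:3].[H][H]>>CC1(C)OCO[CH:1]1[OH:3]`. How high is the barrier, and which of the two new bonds, C1-Ha or O3-Hb, is further along at the transition state?

Bond orders (Wiberg, IAO basis) and IAO charges are ours, at B3LYP-D3(BJ)/def2-SVP on the geometries of the RGD1 data set. The saddle point and the energies are that set's own: electronic energies at B3LYP-D3/TZVP in the gas phase, each side as the set optimised it, each molecule on its own. The set assigned the saddle point to this reaction with a trained classifier, and it reports no path followed from it at a DFT level.

What has to be known at the start is which bonds change, and the drawn structures say it. C1-Ha forms and O3-Hb forms, while Hb-Ha breaks. C1-O3 drops to a single bond. The four reacting atoms therefore make a ring of four at the saddle point.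

How high should such a ring lie? The forecaster reasoned that dihydrogen is strongly bound and nonpolar and that a four-membered arrangement would give poor overlap. It reasoned that the ring oxygen next to C1 should donate electron density and make C1 a poorer target than in a simple carbonyl compound. The forecaster therefore expected a very high barrier. For the geometry, the forecaster expected Hb-Ha to be stretched well beyond its normal length, and it expected O3-Hb to be substantially formed but still long.

Now the height itself. The calculation gives a 71.9 kcal/mol barrier above the separate reactants. On that number: the blind forecast of 78.0 kcal/mol for the barrier came out 6.1 kcal/mol too high. What of the two sides? The calculation gives a reaction energy that comes to -8.6 kcal/mol. The way back has an 80.5 kcal/mol reverse barrier above the product.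

How far apart are the atoms of the ring? The saddle point shows lengths of 1.56 Å for C1-Ha and 1.29 Å for O3-Hb and 1.05 Å for Hb-Ha at the transition state. On the new bond to oxygen: the forecast of 1.25 Å for O3-Hb came out 0.04 Å too short, which counts as a hit. On the bond in dihydrogen: the forecast of 1.05 Å for Hb-Ha came out exactly right, which counts as a hit.

Distances alone do not say how far a bond has come, so the shares of bond-order change are needed. On the two new bonds: C1-Ha has made 37% of its change in bond order, and O3-Hb has made 33% of its change in bond order. For the breaking bond, Hb-Ha has made 71% of its change in bond order. Is charge separated within the ring? The calculation gives a charge of -0.16 e on Ha and a charge of 0.32 e on Hb.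

The answer: a barrier of 71.9 kcal/mol above the separate reactants at B3LYP-D3/TZVP; C1-Ha and O3-Hb equally far along at the transition state.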